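`CCCCC[S@@H+:1][Si-:6](C)C`

Which bond among S1, Si6 and H1 has to be made, and which broken, in `CCCCC[S@@H+:1][Si-:6](C)C>>CCCCC[S:1][SiH:6](C)C`? The step drawn here, read from left to right, is a shift of a hydrogen from sulfur to silicon in the Lewis adduct of a silylene with a single thiol molecule, the second half of the insertion into the S-H bond, computed in the gas phase. You make Si6-H1 and you break S1-H1. One molecule stands on each side of the arrow. What do you see on the left? S1 carries a straight pentyl chain, H1 and Si6, three bonds in all, and bears a positive formal charge. Si6 carries two methyl groups and S1, also three bonds, and bears a negative formal charge. And on the right? H1 has passed to Si6, which has four bonds: two to methyl carbons, one to S1 and one to the former H1. S1 has two bonds, to the chain and to Si6. Neither atom bears a formal charge there. A barrier is counted from the reactant at its lowest located minimum; the geometries are those optimised in the gas phase, and a solvent model enters by single-point energies on them; the barriers told here are electronic energies, all at B3LYP-D3(BJ)/def2-SVP. This step has a barrier of 10.3 kcal/mol in the gas phase and one of 12.1 kcal/mol in a conductor-like polarizable continuum model of toluene, a shift of +1.8 kcal/mol with the change of medium. Taking the 141 counted steps of the class together, the barrier shifts by a median of +2.0 kcal/mol, in eight of ten steps by +1.5 kcal/mol to +2.4 kcal/mol; this step is not one of the counted; it lies within that span. If a further step of this class is in question, the estimate of the barrier in the conductor-like model of toluene is the value in the gas phase plus 2.0 kcal/mol, plus or minus 0.5 kcal/mol, the span's greatest distance from the median; the margin takes up the spread of the shift: how near a continuum model comes to a real solvent is another matter. On the present step 10.3 kcal/mol plus 2.0 kcal/mol comes out at 12.3 kcal/mol, while the conductor-like model of toluene gives 12.1 kcal/mol, so that 0.2 kcal/mol lies between the two, inside the margin; had nothing been added, 1.8 kcal/mol would lie between the two.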